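How high is the barrier of the step `C[C@@H:4]1[CH:6]=[C:1](C(F)(F)F)[CH2:8][C:5]1=[O:7]>>C/[CH:4]=[CH:6]\[C:1](C(F)(F)F)=[CH2:8].[C-:5]#[O+:7]`, and how far does that number differ from one level of theory to another?

Two bonds have to break, C4-C5 and C8-C5, and as drawn no bond forms. Both of them tie C5, the carbonyl carbon, into the five-membered ring. C5 and O7 leave as carbon monoxide, and C5-O7 rises to a triple bond. What remains is an open chain of C4, C6, C1 and C8. In it C4-C6 rises to a double bond, C1-C8 rises to a double bond, and C6-C1 drops to a single bond. The methyl group stays on C4 and the trifluoromethyl group on C1, while C8 becomes the methylene end of the diene. As drawn, from left to right, this step is a cheletropic loss of carbon monoxide from a cyclic ketone to a diene.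

The geometries come from one level: the saddle point and the minima on both sides were optimised at B3LYP-D3(BJ)/def2-SVP in the gas phase, and every further level is a single point on those geometries. Three things are open. What does each further level do to the barrier? What are the barriers themselves? And what reaction energy does each level give for the separate molecules of the two sides?

Barriers are counted from the reactant at its lowest located minimum; unless something else is named they are given in electronic energy, in the gas phase, at B3LYP-D3(BJ)/def2-SVP. Take the shifts, beginning with a change of basis set alone. In electronic energy in the gas phase, the change from B3LYP-D3(BJ)/def2-SVP to B3LYP-D3(BJ)/6-31G(d)//B3LYP-D3(BJ)/def2-SVP lowers the barrier, counted from the reactant at its lowest located minimum, by 1.8 kcal/mol. A change of functional on the same basis set comes next. In electronic energy in the gas phase, the change from B3LYP-D3(BJ)/def2-SVP to PBE0-D3(BJ)/def2-SVP//B3LYP-D3(BJ)/def2-SVP raises the barrier, counted from the reactant at its lowest located minimum, by 7.5 kcal/mol. Two levels remain, and they share one functional and differ in basis set. In electronic energy in the gas phase, the change from B3LYP-D3(BJ)/def2-SVP to ωB97X-D/6-311+G(d,p)//B3LYP-D3(BJ)/def2-SVP raises the barrier, counted from the reactant at its lowest located minimum, by 5.4 kcal/mol. For the second of this pair, in electronic energy in the gas phase, the change from B3LYP-D3(BJ)/def2-SVP to ωB97X-D/def2-TZVP//B3LYP-D3(BJ)/def2-SVP raises the barrier, counted from the reactant at its lowest located minimum, by 5.1 kcal/mol.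

From the shifts we pass to the barriers themselves, in the same order of levels, with the level of the geometries at the head. On the geometries optimised at B3LYP-D3(BJ)/def2-SVP, the saddle point's and those of the minima on both sides, the barrier in electronic energy above the reactant at its lowest located minimum in the gas phase comes to 56.6 kcal/mol at B3LYP-D3(BJ)/def2-SVP, 54.8 kcal/mol at B3LYP-D3(BJ)/6-31G(d), 64.0 kcal/mol at PBE0-D3(BJ)/def2-SVP, 62.0 kcal/mol at ωB97X-D/6-311+G(d,p) and 61.7 kcal/mol at ωB97X-D/def2-TZVP.

Now the reaction energies, in the same order of levels. The step carries a 31.3 kcal/mol reaction energy in electronic energy between the separate, relaxed molecules of the two sides at B3LYP-D3(BJ)/def2-SVP in the gas phase. The calculation next has a 30.8 kcal/mol reaction energy in electronic energy between the separate, relaxed molecules of the two sides at B3LYP-D3(BJ)/6-31G(d)//B3LYP-D3(BJ)/def2-SVP in the gas phase. Then comes a 41.5 kcal/mol reaction energy in electronic energy between the separate, relaxed molecules of the two sides at PBE0-D3(BJ)/def2-SVP//B3LYP-D3(BJ)/def2-SVP in the gas phase. The remaining two are a 30.2 kcal/mol reaction energy in electronic energy between the separate, relaxed molecules of the two sides at ωB97X-D/6-311+G(d,p)//B3LYP-D3(BJ)/def2-SVP in the gas phase and a 29.3 kcal/mol reaction energy in electronic energy between the separate, relaxed molecules of the two sides at ωB97X-D/def2-TZVP//B3LYP-D3(BJ)/def2-SVP in the gas phase.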